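A: The step on the board: `C/[CH:1]=[CH:9]/CCC/[CH:7]=[CH:6]/[C:4](C(F)(F)F)=[CH2:2]>>C[C@H:1]1[CH2:2][C:4](C(F)(F)F)=[CH:6][C@@H:7]2CCC[C@@H:9]21`. The forecaster thought of a diene running from the methylene end C2 through C4 and C6 to C7, with the alkene between C1 and C9 as its partner.

B: What links the two parts?

A: Three methylene carbons tie C7 to C9. Two bonds form, C2-C1 and C7-C9, and the product holds a six-membered ring fused to a five-membered ring. C4-C6 rises to a double bond, while C2-C4, C6-C7 and C1-C9 drop to single bonds.

B: What kind of step is that?

A: As drawn, from left to right, this step is an intramolecular Diels-Alder reaction.

B: What did the forecaster make of the substituents?

A: The forecaster judged the electronics poorly matched. It reasoned that the trifluoromethyl group on C4 would withdraw electrons from the diene. It thought that the alkene between C1 and C9 would bring no activation. It concluded that neither normal nor inverse demand would be strongly favoured.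

B: And for the barrier?

A: The forecaster expected that mismatch to add height to the barrier. The methyl group on C1 should add a further cost at that end. The tether should win some of that back by preorganising the two ends.

B: What about the two new bonds?

A: The forecaster reasoned that the tether would hold C7 and C9 close. It expected C7-C9 to be the shorter of the two at the saddle point. It expected C2-C1 to be the longer one because the methyl group would have to rotate away and that terminus would be more flexible.

B: And the look of the saddle point?

A: The forecaster judged both distances to lie roughly midway between reactant and product, and it concluded that the transition state would be central.

B: Now the calculation. How high is the climb?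

A: Barriers are counted from the reactant at its lowest located minimum; unless something else is named they are given in electronic energy, in the gas phase, at B3LYP-D3(BJ)/def2-SVP. Start with the other methods. One gives a barrier of 23.0 kcal/mol in electronic energy above the reactant at its lowest located minimum at M06-2X/6-31G(d)//B3LYP-D3(BJ)/def2-SVP in the gas phase. A second gives a barrier of 24.9 kcal/mol in electronic energy above the reactant at its lowest located minimum at ωB97X-D/def2-SVP//B3LYP-D3(BJ)/def2-SVP in the gas phase. A third gives a barrier of 26.6 kcal/mol in electronic energy above the reactant at its lowest located minimum at ωB97X-D/def2-TZVP//B3LYP-D3(BJ)/def2-SVP in the gas phase. The base figure is a barrier of 21.0 kcal/mol in electronic energy above the reactant at its lowest located minimum at B3LYP-D3(BJ)/def2-SVP in the gas phase. The blind forecast of 27.0 kcal/mol for the barrier in electronic energy above the reactant at its lowest located minimum at B3LYP-D3(BJ)/def2-SVP in the gas phase lies 6.0 kcal/mol over the calculated value.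

B: Does a continuum medium change that?

A: Going from the gas phase to the SMD (solvation model based on density) continuum model of toluene at B3LYP-D3(BJ)/def2-SVP, in electronic energy, moves the barrier, counted from the reactant at its lowest located minimum, by 0.3 kcal/mol, which counts as about the same. Next, going from the gas phase to the SMD (solvation model based on density) continuum model of acetonitrile at B3LYP-D3(BJ)/def2-SVP, in electronic energy, moves the barrier, counted from the reactant at its lowest located minimum, by 0.5 kcal/mol, which counts as about the same.

B: And the energy of the whole step?

A: For that the calculation has a reaction energy of -37.5 kcal/mol in electronic energy between the separate, relaxed molecules of the two sides at B3LYP-D3(BJ)/def2-SVP in the gas phase.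

B: Now the distances. What does C2-C1 look like at the saddle point?

A: The optimised structure has C2-C1 at 1.53 Å at the product end of the path and C2-C1 at 2.18 Å at the transition state. The forecast of 2.32 Å for C2-C1 is 0.14 Å longer than the calculated value and counts as a hit.

B: And the other new bond?

A: Here the path has C7-C9 at 1.56 Å at the product end of the path and C7-C9 at 2.35 Å at the transition state. The forecast of 2.18 Å for C7-C9 is 0.17 Å shorter than the calculated value. The guess that C7-C9 would be shorter than C2-C1 at the saddle point does not hold.

B: What happens on the terminal carbons?

A: The charges are IAO charges and the bond orders are of Wiberg's kind, in the IAO basis. At the diene terminus the path has C2 with a charge of -0.27 e at the reactant end of the path and C2 with a charge of -0.25 e at the transition state. Across from it stands C1 with a charge of -0.12 e at the reactant end of the path and C1 with a charge of -0.11 e at the transition state.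

B: How far along are the bonds at the saddle point?

A: The saddle point carries C2-C1 with a bond order of 0.39 and C7-C9 with a bond order of 0.30. The diene carbons show C2-C4 with a bond order of 1.46, C4-C6 with a bond order of 1.33 and C6-C7 with a bond order of 1.52. The alkene partner shows C1-C9 with a bond order of 1.50.

B: And as a share of the whole change?

A: C2-C1 has covered 39% of the way to its product bond order, and C7-C9 has covered 31% of the way to its product bond order. On average the two forming bonds stand at 35% of their change in bond order. The calculation adds a synchronicity of 0.89 at the transition state. Along the path the bonds change in one stage. The blind forecast that the transition state would be central does not hold: this is an early transition state.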